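Which groups sit on the reacting atoms? Read them off the drawing: `CCC(=O)[C:1]1=[CH:8][C:3](=O)[C:7](=[O:9])[O:4]1>>CCC(=O)[C:1]([CH:8]=[C:3]=O)=[O:4].[C-:7]#[O+:9]`. The step drawn here, read from left to right, is a loss of carbon monoxide from a furan-2,3-dione to an alpha-oxoketene.

Start with the reactant. You have a five-membered ring of C1, C8, C3, C7 and O4. C1 carries the propanoyl group and is double-bonded to C8, which bears one hydrogen. C3 carries a ketone oxygen. C7 carries O9 as a carbonyl oxygen and is bonded to both C3 and O4. What breaks? Two bonds, O4-C7 and C7-C3, and both end at C7. That carbon leaves with O9 as carbon monoxide, drawn with a triple bond and a formal charge on each of its two atoms. And what becomes of the open chain? O4-C1 rises to a double bond, and C1 is now a ketone carbon beside the propanoyl carbonyl. C8-C1 drops to a single bond. C3-C8 rises to a double bond, and C3 with its oxygen forms the ketene end of the product.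

The structures are the gas-phase ones throughout, and a solvent model is laid on them in single-point calculations; every barrier here is an electronic energy at B3LYP-D3(BJ)/def2-SVP; every barrier is taken from the reactant at its lowest located minimum. For this step the calculation gives a barrier of 27.5 kcal/mol in a conductor-like polarizable continuum model of acetonitrile and of 28.6 kcal/mol in the SMD (solvation model based on density) continuum model of acetonitrile; the shift with the change of model is +1.1 kcal/mol. Looking at all 368 counted steps of this class, the shifts centre on a median of +1.2 kcal/mol, with eight of ten inside +0.9 kcal/mol to +1.5 kcal/mol; this step, itself counted, lies within that span. As for a further step of this class, the barrier in the conductor-like model of acetonitrile plus 1.2 kcal/mol serves as the estimate of the one in the SMD model of acetonitrile, plus or minus 0.3 kcal/mol, the span's greatest distance from the median; that margin is on the change of model alone. For the step at hand, 27.5 kcal/mol plus 1.2 kcal/mol gives 28.7 kcal/mol; the calculation in the SMD model of acetonitrile gives 28.6 kcal/mol; the gap, 0.1 kcal/mol, lies inside the margin; had nothing been added, 1.1 kcal/mol would lie between the two.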